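What happens in this step, `CO[c:4]1[cH:8][cH:1]c(=O)o[cH:9]1.C[C:2]#[CH:6]>>CO[C:4]1=[CH:8][C@@H:1]2C(=O)O[C@H:9]1[CH:6]=[C:2]2C`, how high is its barrier and what does its transition state look like?

Start where the forecaster started, with nothing but the drawing. The forecaster reasoned that the six-membered ring would supply four carbons and that the triple bond would supply two.

As drawn, from left to right, this step is a Diels-Alder reaction of a 2-pyrone with an alkyne.

Partner A is `CO[c:4]1[cH:8][cH:1]c(=O)o[cH:9]1`, which bears C1, C4, C8 and C9, and partner B is `[CH:6]#[C:2]C`, which bears C2 and C6.

Now read the drawing atom by atom. C1 sits next to the carbonyl carbon, C9 is bonded to the ring oxygen, and C4 carries the methoxy group. In partner B, C2 carries the methyl group and C6 carries a hydrogen. The two bonds that form are C1-C2 and C9-C6, and the carbonyl carbon and ring oxygen stay in the product as a bridge.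

The forecaster reasoned that the methoxy group and the ring oxygen would strongly enrich C9, but it was mistaken about the ring oxygen, whose π donation enriches C4 and C1 rather than C9. It expected C9 to be the nucleophilic end of the diene and C6 to be the accessible site of partner B. The forecaster concluded that C9-C6 should be clearly shorter than C1-C2 at the transition state.

For the height of the climb, the forecaster reasoned that a plain alkyne with no activating group should make the barrier fairly high. The pyrone ring should also have to give up stabilisation, and the methoxy group should offset some of that cost. The forecaster judged that both forming bonds would stay well beyond a single-bond length and that the diene would pyramidalise only partly. It concluded that the transition state should be central.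

Now let us go to the calculation, one question at a time, beginning with the geometry. The optimised saddle point has a single imaginary frequency of 489i cm-1 and C1-C2 at 2.48 Å at the transition state.

The forecast of 2.45 Å for C1-C2 came out 0.03 Å too short, which counts as a hit.

Turning to the terminus that bears the ring oxygen, the saddle point shows C9-C6 at 2.08 Å.

The forecast of 2.15 Å for C9-C6 came out 0.07 Å too long, which counts as a hit.

For scale, the finished bonds are C1-C2 at 1.53 Å at the product end of the path and C9-C6 at 1.52 Å.

Next, what does reaching that geometry cost? The level is ωB97M-V/def2-TZVP//B3LYP-D3(BJ)/def2-SVP in the gas phase and the energies are given in electronic energy, unless something else is named; a barrier is counted from the complex of the two partners.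

Bending the two molecules comes first, and here the electronic distortion energy of partner A at B3LYP-D3(BJ)/def2-SVP in the gas phase, 20.3 kcal/mol, is larger than that of partner B, 12.4 kcal/mol. Set against that cost is an electronic interaction energy of -14.7 kcal/mol between the two distorted partners at the transition state at B3LYP-D3(BJ)/def2-SVP in the gas phase.

The orbitals of the separate partners belong to the same question: the gap from the HOMO of partner B to the LUMO of partner A at B3LYP-D3(BJ)/def2-SVP, 5.4 eV, is smaller than the gap from the HOMO of partner A to the LUMO of partner B at B3LYP-D3(BJ)/def2-SVP, 7.3 eV.

Now the barrier itself. With the saddle point and the minima on both sides kept as optimised at B3LYP-D3(BJ)/def2-SVP, the barrier in electronic energy above the complex of the two partners in the gas phase comes to 21.7 kcal/mol at B3LYP-D3(BJ)/def2-SVP, 23.2 kcal/mol at M06-2X/6-311+G(d,p), 18.7 kcal/mol at PBE0-D3(BJ)/def2-SVP, 25.3 kcal/mol at ωB97X-D/6-311+G(d,p) and 24.0 kcal/mol at ωB97M-V/def2-TZVP.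

The blind forecast of 28.0 kcal/mol for the barrier in electronic energy above the complex of the two partners at ωB97M-V/def2-TZVP//B3LYP-D3(BJ)/def2-SVP in the gas phase came out 4.0 kcal/mol too high.

Once over the top, the step ends with a -43.1 kcal/mol reaction energy in electronic energy between the minima at the two ends of the path at ωB97M-V/def2-TZVP//B3LYP-D3(BJ)/def2-SVP in the gas phase.

The last question is how far the bonds have travelled at the saddle point. Bond orders are Wiberg bond orders in the IAO basis and charges are IAO charges, at B3LYP-D3(BJ)/def2-SVP.

The two forming bonds show C1-C2 with a bond order of 0.23 at the transition state and C9-C6 with a bond order of 0.41. Within the ring, the calculation has C8-C4 with a bond order of 1.37, C1-C8 with a bond order of 1.44 and C4-C9 with a bond order of 1.27. The triple bond of partner B stands as C2-C6 with a bond order of 2.44.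

Put on a common scale, C1-C2 stands at 24% of its change in bond order, and C9-C6 stands at 41% of its change in bond order. On average the two forming bonds stand at 32% of their change in bond order.

The blind forecast that the transition state would be central does not hold: the saddle point is early.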